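A: On seeing `O=[CH:8][NH:4][CH2:6][C:2]#[CH:7]`, the forecaster thought of a hydrogen shift around a closed loop of reacting atoms. It reasoned that the formyl hydrogen H8 would travel from C8 to the terminal alkyne carbon C7 while the link between N4 and C6 gave way.

B: Let me read that off the drawing. H8 sits on C8, C8 is bonded to N4, N4 to C6, C6 to C2, and C2 to C7. H8, C8, N4, C6, C2, C7: a ring of six atoms once H8 reaches across. What comes out?

A: Two fragments, `[CH2:7]=[C:2]=[CH2:6]` and `[NH:4]=[C:8]=O`. C7-H8 forms. C8-H8 breaks, and so does N4-C6.

B: How did the forecaster get to a barrier?

A: The forecaster reasoned that a terminal alkyne carbon should be a poor acceptor for hydrogen. It thought that cleaving a carbon-hydrogen bond without help from a heteroatom would be costly. Against that, the forecaster judged that the formyl carbon-hydrogen bond should be weaker than an alkyl one, and it thought that the nitrogen lone pair would ease the cleavage at N4.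

B: And the place of the saddle point on the path?

A: The forecaster assumed that two cumulated products would lie above the amide and alkyne in energy. It concluded that the transition state should therefore be late. It pictured H8 roughly midway between its two carbons and expected it to be slightly closer to C7.

B: Then to the calculation, geometry first. Where is H8?

A: The optimised saddle point has a C7-H8 distance of 1.20 Å at the transition state. The forecast of 1.40 Å for C7-H8 is 0.20 Å longer than the calculated value.

B: What does that bond settle to in the allene?

A: The product minimum shows a C7-H8 distance of 1.10 Å at the product end of the path.

B: Now the bond that H8 is leaving.

A: It starts with a C8-H8 distance of 1.12 Å at the reactant end of the path, and the saddle point carries a C8-H8 distance of 1.57 Å at the transition state. On this second distance, the forecast of 1.42 Å for C8-H8 is 0.15 Å shorter than the calculated value and counts as a hit.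

B: Set side by side?

A: C8-H8 at the transition state, 1.57 Å, is longer than C7-H8, 1.20 Å.

B: And the heavy-atom bond?

A: For that one the computed geometries have an N4-C6 distance of 1.45 Å at the reactant end of the path and an N4-C6 distance of 1.80 Å at the transition state.

B: Which stretch carries the motion over the top?

A: The saddle point has a single imaginary frequency of 695i cm-1. Within that mode, C8-H8 makes up 65% of the stretching of the three forming and breaking bonds in the imaginary mode, while N4-C6 makes up 19% of the stretching of the three forming and breaking bonds in the imaginary mode.

B: Lengths are one measure. How far have the bonds changed electronically?

A: A convention before that: by bond order is meant the Wiberg bond order in the IAO basis, by charge the IAO charge, at B3LYP-D3(BJ)/def2-SVP. For the hydrogen transfer, C7-H8 stands at 73% of its change in bond order at the transition state, and C8-H8 stands at 72% of its change in bond order.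

B: And N4-C6?

A: N4-C6 stands at 43% of its change in bond order. In the comparison of the two breaking bonds, at the transition state, C8-H8 is further along than N4-C6.

B: The bonds that only change order?

A: The amide side shows a C8-N4 bond order of 1.62 at the transition state, and the carbon chain shows a C6-C2 bond order of 1.38 and a C2-C7 bond order of 2.14.

B: Averaged over the forming and breaking bonds?

A: The three forming and breaking bonds have made 62% of their change in bond order on average. As to position, the blind forecast that the transition state would be late holds: this is a late transition state.

B: Any stop on the way?

A: The path has a single stage.

B: Does H8 carry charge as it crosses?

A: The analysis assigns 0.08 e on H8 at the reactant end of the path and 0.09 e on H8 at the transition state.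

B: That leaves the height. How are energies counted?

A: In what follows, barriers are counted from the minimum at the reactant end of the path; unless something else is named they are given in electronic energy, in the gas phase, at ωB97M-V/def2-TZVP//B3LYP-D3(BJ)/def2-SVP. The climb comes out as a 64.9 kcal/mol barrier in electronic energy above the minimum at the reactant end of the path at ωB97M-V/def2-TZVP//B3LYP-D3(BJ)/def2-SVP in the gas phase.

B: And against the number proposed from the structures alone?

A: The blind forecast of 48.0 kcal/mol for the barrier in electronic energy above the minimum at the reactant end of the path at ωB97M-V/def2-TZVP//B3LYP-D3(BJ)/def2-SVP in the gas phase lies 16.9 kcal/mol under the calculated value.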